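What could the forecaster see? It had the structures, the bonds that change, the level and the medium. It had no number of the calculation.

The step as drawn is `CC(=O)O/[CH:1]=[CH:5]/[CH:2]=[CH:6]/C.c1coc([CH:8]=[O:3])n1>>CC(=O)O[C@@H:1]1[CH:5]=[CH:2][C@H:6](C)[C@@H:8](c2ncco2)[O:3]1`. The step drawn here, read from left to right, is a hetero-Diels-Alder reaction of a diene with a heterodienophile. Partner A is `C/[CH:6]=[CH:2]/[CH:5]=[CH:1]/OC(C)=O`, which bears C1, C2, C5 and C6, and partner B is `[O:3]=[CH:8]c1ncco1`, which bears O3 and C8.

What can be read off the drawing? The ester group stands on C1, the methyl group on C6, and the oxazole ring on C8. Two bonds form, C6-C8 and C1-O3, and they close a six-membered ring that holds O3. C2-C5 rises to a double bond. C6-C2 drops to a single bond, C5-C1 drops to a single bond, and C8-O3 drops to a single bond.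

How should these two bonds come about? The forecaster reasoned that the ester oxygen on C1 would push electron density along the diene toward C6. C6 should then attack C8, and O3 should close onto C1. The forecaster expected C6-C8 to form well ahead of C1-O3. The forecaster guessed a length for each forming bond, and it expected C1-O3 to be the longer of the two.

How high should the barrier be, and what should the transition state look like? The forecaster judged that the groups on the two partners would leave a barrier in place in the gas phase. The forecaster guessed a figure for that barrier in electronic energy. The forecaster reasoned that the transition state should be early because the diene would be electron-rich and the step exothermic.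

Now the calculation. The path runs through an exo transition state, and its reacting atoms form a ring of six atoms. This saddle point carries a single imaginary frequency of 477i cm-1. As for the conventions, here the level is B3LYP-D3(BJ)/def2-SVP in the gas phase, energies are told in electronic energy and a barrier is measured from the separated molecules, save where something else is named.

How high is the climb? The calculation finds a barrier of 13.7 kcal/mol above the separated molecules, in electronic energy at B3LYP-D3(BJ)/def2-SVP in the gas phase. The blind forecast of 20.0 kcal/mol for the barrier in electronic energy above the separated molecules at B3LYP-D3(BJ)/def2-SVP in the gas phase was 6.3 kcal/mol too high. For the whole step the computed figure is a reaction energy that comes to -28.1 kcal/mol between the separate, relaxed molecules of the two sides, in electronic energy at B3LYP-D3(BJ)/def2-SVP in the gas phase.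

What does it cost to bring each partner into shape? The electronic distortion energy of partner B at B3LYP-D3(BJ)/def2-SVP in the gas phase, 13.1 kcal/mol, is smaller than that of partner A, 27.7 kcal/mol. Next to these costs stands an electronic interaction energy of -27.2 kcal/mol between the two distorted partners at the transition state at B3LYP-D3(BJ)/def2-SVP in the gas phase.

Which pair of frontier orbitals stands closer? The gap from the HOMO of partner A to the LUMO of partner B, 3.6 eV, is smaller than the gap from the HOMO of partner B to the LUMO of partner A, 6.6 eV.

Does charge pass between the partners? For the terms used from here on, by bond order is meant the Wiberg bond order in the IAO basis, by charge the IAO charge. Partner A has given up 0.28 e of charge at the transition state.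

Where do the forming bonds stand in space? The optimised structure has C6-C8 at 2.12 Å at the transition state. The forecast of 2.10 Å for C6-C8 was 0.02 Å too short, which counts as a hit. The oxygen side of the ring shows C1-O3 at 1.94 Å. The forecast of 2.50 Å for C1-O3 was 0.56 Å too long. Next come C6-C8 at 1.54 Å at the product end of the path and C1-O3 at 1.39 Å.

How far have the bonds come by the saddle point? The bond order of C6-C8 at the transition state, 0.43, and that of C1-O3, 0.39, are about the same. Around the carbon chain the computed structure has a bond order of 1.48 for C2-C5 at the transition state, a bond order of 1.37 for C6-C2 and a bond order of 1.32 for C5-C1. The carbonyl keeps a bond order of 1.38 for C8-O3. C6-C8 stands at 44% of its change in bond order, and C1-O3 stands at 39% of its change in bond order. The two bonds thus form more nearly in step than in the forecast, which put C6-C8 well ahead of C1-O3. On average the two forming bonds stand at 42% of their change in bond order. On the look of the saddle point, the blind forecast that the transition state would be early does not hold: this is a central transition state.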